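Step to keep in mind: `C[S@:1](=[O:6])[CH2:8]/[CH:2]=[CH:3]/C=O>>C[S:1][O:6][C@H:3](C=O)[CH:2]=[CH2:8]`.

The forecaster thought of one concerted move the moment it saw the drawing. The forecaster pictured five atoms closing into a cyclic transition state with the forming bond and the breaking bond both partial. The step drawn here, read from left to right, is a [2,3]-sigmatropic rearrangement of an allylic sulfoxide or selenoxide (the Mislow-Evans type).

Reading the drawing for myself: on the left, S1 bears a methyl group, O6 and C8. C8 is joined to C2, C2 is double-bonded to C3, and C3 bears the aldehyde group. On the right, O6 sits between S1 and C3, and the double bond lies between C2 and C8 at the end of the chain. So C3-O6 forms and C8-S1 breaks, while C2-C8 rises to a double bond. C3-C2 drops to a single bond, and S1-O6 drops to a single bond.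

The forecaster reasoned that the aldehyde conjugated to the alkene should stabilize the reactant and, probably mistakenly, that it should make C3 electron poor (the electron-poor end of an enal's alkene is the β carbon, here C2). The oxygen would then approach a reluctant carbon, and the reaction should be uphill because the product would trade a conjugated enal for an isolated vinyl group. That should raise the barrier. The forecaster argued that the polarized sulfur-oxygen bond and the weak carbon-sulfur bond would keep the step accessible. For the geometry, the carbon-sulfur bond was expected to be stretched well beyond its normal length but still present. The carbon-oxygen bond should be forming between a small oxygen and a reluctant carbon. The forecaster concluded that the transition state would be central with both bonds partway through their change.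

Now to the energies. Unless something else is named, barriers are counted from the minimum at the reactant end of the path and given in free energy (harmonic, 1 atm), in the gas phase, at ωB97M-V/def2-TZVP//B3LYP-D3(BJ)/def2-SVP. For this step the calculation arrives at a barrier that comes to 26.3 kcal/mol above the minimum at the reactant end of the path, in free energy (harmonic, 1 atm) at ωB97M-V/def2-TZVP//B3LYP-D3(BJ)/def2-SVP in the gas phase. The blind forecast of 25.0 kcal/mol for the barrier in free energy (harmonic, 1 atm) above the minimum at the reactant end of the path at ωB97M-V/def2-TZVP//B3LYP-D3(BJ)/def2-SVP in the gas phase lies 1.3 kcal/mol under the calculated value and counts as a hit.

On to the saddle point itself, which carries a single imaginary frequency of 206i cm-1. Of the stretching of the two forming and breaking bonds in the imaginary mode, C3-O6 makes up 64%, and of the stretching of the two forming and breaking bonds in the imaginary mode, C8-S1 makes up 36%.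

Geometry next, one bond at a time. The path ends with C3-O6 measuring 1.43 Å at the product end of the path, and the optimised saddle point has C3-O6 measuring 2.02 Å at the transition state. The forecast of 2.10 Å for C3-O6 is 0.08 Å longer than the calculated value and counts as a hit. On the other bond, the path starts with C8-S1 measuring 1.90 Å at the reactant end of the path, and the saddle point has C8-S1 measuring 2.66 Å at the transition state. The forecast of 2.35 Å for C8-S1 is 0.31 Å shorter than the calculated value.

Charges, each beside the same atom's starting value. By bond order is meant the Wiberg bond order in the IAO basis, by charge the IAO charge, at B3LYP-D3(BJ)/def2-SVP. The sulfur centre shows 1.04 e on S1 at the reactant end of the path and 0.63 e on S1 at the transition state. The oxygen shows -0.85 e on O6 at the reactant end of the path and -0.65 e on O6 at the transition state. The methylene end shows -0.38 e on C8 at the reactant end of the path and -0.26 e on C8 at the transition state.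

What about the bonds at the saddle point? The two drawn as forming and breaking come in with a bond order of 0.39 for C3-O6 and a bond order of 0.24 for C8-S1. Around them the calculation has a bond order of 1.60 for C2-C8, a bond order of 1.33 for C3-C2 and a bond order of 1.16 for S1-O6.

How far along is that? C3-O6 stands at 40% of its change in bond order, and C8-S1 stands at 69% of its change in bond order. At the transition state, C8-S1 is further along than C3-O6. On average the two forming and breaking bonds stand at 54% of their change in bond order at the transition state. The blind forecast that the transition state would be central holds: the transition state is central.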